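Which bonds have to be made and broken, and between which labelled atoms, in `CC(C)O[C@H:6](C)[C:3](=O)[N:9]=[N+:1]=[N-:5]>>CC(C)O[C@H:6](C)[N:9]=[C:3]=O.[N:1]#[N:5]`?

The step drawn here, read from left to right, is a Curtius rearrangement.

What stands on the left? A single molecule, the acyl azide `CC(C)O[C@H:6](C)[C:3](=O)[N:9]=[N+:1]=[N-:5]`. Its carbonyl carbon C3 is bonded to C6 and to N9, and N9 opens the azide chain of N9, N1 and N5. N1 carries a formal positive charge and N5 a formal negative charge.

What stands on the right? Two molecules: the isocyanate `CC(C)O[C@H:6](C)[N:9]=[C:3]=O`, which holds C6, N9 and C3, and dinitrogen `[N:1]#[N:5]`, which is made of N1 and N5.

Which bond is new? C6-N9 forms, and it links the carbon of the ether side to the nitrogen that began in the azide chain.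

Which bonds are gone? C6-C3 breaks, and N9-N1 breaks. The loss of N9-N1 sets the pair N1 and N5 free as a molecule of its own.

What becomes of the two bonds drawn between atoms that stay joined? C3-N9 rises to a double bond, and N1-N5 rises to a triple bond. The formal charges on N1 and N5 are gone.

What sits at C6? It is a stereocentre and carries an isopropoxy group. As drawn, N9 stands in the place of C3 there, with the same handedness.

Throughout this class one molecule becomes two; the level is B3LYP-D3(BJ)/def2-SVP in the gas phase, for geometries and harmonic frequencies too; a reaction energy here is the product side's energy less the reactant side's, taken between the separate, relaxed molecules of the two sides; each species counts as an ideal gas at 1 atm, 298.15 K. This step has an electronic reaction energy of -49.5 kcal/mol; in free energy it stands at -62.2 kcal/mol: a correction of -12.7 kcal/mol. One molecule ends as two, so vibration has turned into free motion: the entropy term alone comes to -11.3 kcal/mol; the remaining -1.4 kcal/mol of the correction comes from zero-point energy and thermal enthalpy. Whatever the class, over 8,144 computed steps in which one molecule becomes two, the largest with 24 non-hydrogen atoms, the corrections centre on a median of -15.1 kcal/mol, with four in five between -17.1 kcal/mol and -13.3 kcal/mol; a step of an unknown class can go by this: take 15.1 kcal/mol off its electronic reaction energy, give or take 2.0 kcal/mol. The margin is too narrow for some kinds of splitting, though, which take off about 18 kcal/mol. Within the class, over 224 counted steps, the correction has its median at -12.7 kcal/mol; -13.3 kcal/mol to -12.0 kcal/mol holds four of five; the step told here stands inside that range. The reaction energy in free energy of a further step of this class is estimated by its electronic reaction energy less 12.7 kcal/mol, the margin being 0.7 kcal/mol (how far that range reaches from its median); both margins are on the correction between the two kinds of energy, neither on the level's own error. For this step the count of molecules alone leads to -64.6 kcal/mol, the calculation to -62.2 kcal/mol: a gap of 2.4 kcal/mol, outside the count's margin of 2.0 kcal/mol. The class's rule on this step: -49.5 kcal/mol less 12.7 kcal/mol gives -62.2 kcal/mol, which is the computed value to the tenth; of the two the class's rule lands nearer. On the same geometries the more reliable ωB97M-V/def2-TZVP gives this step an electronic reaction energy of -58.8 kcal/mol.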